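What sits on the reacting atoms of `C[N:8](C)/[C:4](N)=[N:5]\[C:2]#N`? C4 is the central carbon: it bears the dimethylamino nitrogen N8, an unsubstituted amino group, and the imine nitrogen N5. N5 in turn carries the cyano group through its carbon C2. N8 holds two methyl groups.

Which bonds have to change? The products are `C[N:8](C)[C:2]#N` and `N[C:4]#[N:5]`. In the first, the cyano carbon is bonded to the dimethylamino nitrogen, so N8-C2 forms. N5-C2 breaks and N8-C4 breaks. The double bond between C4 and N5 is drawn as a triple bond in the second product. The reacting atoms C2, N5, C4 and N8 form a ring of four atoms at the transition state.

What would one expect from the structures alone? The forecaster reasoned that a four-membered arrangement with a migrating carbon group should be costly. It reasoned that the reactant would have to give up the conjugation between its amino groups and the cyano-imine unit, and it expected a high barrier on that account. The forecaster thought that N8 would twist away from C4 to use its lone pair on C2. After that twist, N8-C4 was expected to cleave with support from the remaining amino group and to be strongly stretched. The forecaster argued that C2 should stay attached to N5 while it bridges toward N8, so that N5-C2 would stretch less. N8-C4 was therefore expected to be the more advanced of the two breaking bonds.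

The RGD1 data set reports no path followed from this saddle point at a DFT level; it assigned the saddle point to this reaction with a trained classifier. The saddle point and the energies are the set's: electronic energies at B3LYP-D3/TZVP in the gas phase, each side as the set optimised it, each molecule on its own. Ours, at B3LYP-D3(BJ)/def2-SVP on the set's geometries, are the bond orders (Wiberg, IAO basis) and the IAO charges.

How long are the three bonds at the saddle point? The optimised structure has N8-C2 at 1.48 Å and N5-C2 at 2.00 Å and N8-C4 at 1.64 Å at the transition state. For the bond from the cyano carbon to the imine nitrogen, the forecast of 1.60 Å for N5-C2 came out 0.40 Å too short. The forecast of 2.00 Å for N8-C4 came out 0.36 Å too long.

How far has each bond come? In shares of the change in bond order, N8-C2 has made 74% of its change in bond order, and N5-C2 has made 72% of its change in bond order. For the third bond, N8-C4 has made 43% of its change in bond order. The two breaking bonds side by side: the blind forecast that N8-C4 would be further along than N5-C2 at the transition state does not hold: N5-C2 is further along than N8-C4 at the transition state.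

Which side does the saddle point look like? On average the three forming and breaking bonds stand at 63% of their change in bond order at the transition state, and this is a late transition state.

How high is the climb? The calculation finds a barrier above the reactant that comes to 79.1 kcal/mol. On this height, the blind forecast of 75.0 kcal/mol for the barrier came out 4.1 kcal/mol too low.

How do the two sides compare? The two cyanamides stand against the reactant with a reaction energy that comes to 25.2 kcal/mol. The way back has a reverse barrier above the separate products that comes to 53.9 kcal/mol.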